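Let us start with what stands on the board. The diene is `C[C:2]1=[CH:7]C[CH:1]=[CH:3]1`, a five-membered ring whose diene ends are C7 and C1, with C2 and C3 as the inner carbons. The methyl group sits on C2, which is bonded to C7. The partner is `N#C/[CH:4]=[CH:6]/Cl`: C4 carries the cyano group, C6 carries the chlorine, and the two groups are trans across the double bond.

Two new carbon-carbon bonds must close a ring, and there are two ways to pair the ends. On the meta paths C7-C4 forms and C1-C6 forms. On the para paths C7-C6 forms and C1-C4 forms. Each pairing comes in an exo and an endo version, which gives us four paths from the same two molecules. Everywhere C2-C3 rises to a double bond while C2-C7, C1-C3 and C4-C6 drop to single bonds, and the reacting atoms form a ring of six atoms at the saddle point.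

What would one say before any number? The forecaster reasoned that the methyl group would push electron density mainly toward the neighbouring diene end. It thought that the cyano group would leave the chlorine-bearing carbon as the electron-hungry end of the partner. The para pairing should then give the best match, and the meta pairing was expected to cost more. The forecaster argued that the endo arrangement would be helped by the cyano group and that this help would count for less than the pairing.

Before any energy goes on the board we fix the convention: barriers are counted from the separated molecules; unless something else is named they are given in electronic energy, in the gas phase, at ωB97M-V/def2-TZVP//B3LYP-D3(BJ)/def2-SVP. On the ranking, the blind forecast that the barriers would rise in the order the endo para path, the exo para path, the endo meta path and the exo meta path stays open: the calculation does not settle it: in rising order of the barrier in electronic energy above the separated molecules at ωB97M-V/def2-TZVP//B3LYP-D3(BJ)/def2-SVP in the gas phase: the endo para path, 14.2 kcal/mol, and the endo meta path, 14.4 kcal/mol, and the exo para path, 14.5 kcal/mol, and the exo meta path, 14.9 kcal/mol, about the same.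

Now we walk through the saddle points one at a time. On the exo meta path we find that C1-C6 at the transition state of the exo meta path, 2.15 Å, is shorter than C7-C4, 2.33 Å. Turning to exo para, C7-C6 at the transition state of the exo para path, 2.12 Å, is shorter than C1-C4, 2.36 Å. For endo para, C7-C6 at the transition state of the endo para path, 2.09 Å, is shorter than C1-C4, 2.41 Å. And for endo meta, C1-C6 at the transition state of the endo meta path, 2.12 Å, is shorter than C7-C4, 2.37 Å.

How far have these bonds come? One definition is needed here: by bond order is meant the Wiberg bond order in the IAO basis, at B3LYP-D3(BJ)/def2-SVP. For exo meta, the two forming bonds have made 37% of their change in bond order on average at the transition state of the exo meta path, and this saddle point has a synchronicity of 0.87 at the transition state of the exo meta path. For endo para, the two forming bonds have made 38% of their change in bond order on average at the transition state of the endo para path, with a synchronicity of 0.79 at the transition state of the endo para path. As to the position along the path, the transition state is early in all four paths.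

The products come next. The calculation gives a reaction energy on the endo meta path of -35.1 kcal/mol in electronic energy between the separate, relaxed molecules of the two sides at ωB97M-V/def2-TZVP//B3LYP-D3(BJ)/def2-SVP in the gas phase. Its exo counterpart has a reaction energy on the exo meta path of -34.0 kcal/mol in electronic energy between the separate, relaxed molecules of the two sides at ωB97M-V/def2-TZVP//B3LYP-D3(BJ)/def2-SVP in the gas phase.

Back to the barriers. Across the four we have a range of 0.7 kcal/mol between the lowest and the highest value of the barrier in electronic energy above the separated molecules at ωB97M-V/def2-TZVP//B3LYP-D3(BJ)/def2-SVP in the gas phase in the series. For the two endo paths, the barrier in electronic energy above the separated molecules at ωB97M-V/def2-TZVP//B3LYP-D3(BJ)/def2-SVP in the gas phase of the endo meta path and that of the endo para path lie 0.2 kcal/mol apart, which counts as about the same. We write the verdict under the four arrows: the endo para path and the endo meta path lie too close to name a winner.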